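How high is the barrier of the step `COC(OC)[C:3]1=[CH:6][C@@H:1](C)[N:9]=[N:8][CH2:7]1>>COC(OC)[C:3](/[CH:6]=[CH:1]/C)=[CH2:7].[N:9]#[N:8]` at each of four levels of theory?

C1-N9 and C7-N8 are the two bonds that break, and no new pair of atoms is joined. C1-C6 rises to a double bond, C3-C7 rises to a double bond, and C6-C3 drops to a single bond. N8-N9, drawn double in the ring, ends up as the triple bond of the free nitrogen molecule. The reactant is a six-membered ring that runs C3, C6, C1, N9, N8, C7. C1 carries the methyl group, C3 carries the dimethoxymethyl group, and C7 is a methylene. Both carbon-nitrogen bonds that break belong to this ring, so the ring opens at two places and the two nitrogen atoms leave as one molecule. The step drawn here, read from left to right, is a retro-Diels-Alder loss of dinitrogen from a 3,6-dihydropyridazine to a diene.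

Two questions are open. How high is the saddle point at the level of the optimisation? And what do the other levels give for this same saddle point? The saddle point and the minima on both sides were optimised at B3LYP-D3(BJ)/def2-SVP, and every other level is a single point on those structures. What follows is electronic energy at B3LYP-D3(BJ)/def2-SVP in the gas phase wherever nothing else is named, with each barrier counted from the reactant at its lowest located minimum.

On its way to the diene and the nitrogen molecule, the ring has to cross a barrier in electronic energy above the reactant at its lowest located minimum at B3LYP-D3(BJ)/def2-SVP in the gas phase that comes to 8.4 kcal/mol. The first single point on these structures gives a barrier in electronic energy above the reactant at its lowest located minimum at B3LYP/def2-SVP//B3LYP-D3(BJ)/def2-SVP in the gas phase that comes to 9.3 kcal/mol. The next one gives a barrier in electronic energy above the reactant at its lowest located minimum at ωB97X-D/6-311+G(d,p)//B3LYP-D3(BJ)/def2-SVP in the gas phase that comes to 12.9 kcal/mol. The remaining one gives a barrier in electronic energy above the reactant at its lowest located minimum at ωB97X-D/def2-TZVP//B3LYP-D3(BJ)/def2-SVP in the gas phase that comes to 13.1 kcal/mol.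

Now the two ends of the step. Reactant and products stand apart by a reaction energy in electronic energy between the separate, relaxed molecules of the two sides at B3LYP-D3(BJ)/def2-SVP in the gas phase that comes to -29.6 kcal/mol. The same structures yield a reaction energy in electronic energy between the separate, relaxed molecules of the two sides at B3LYP/def2-SVP//B3LYP-D3(BJ)/def2-SVP in the gas phase that comes to -33.7 kcal/mol. The other two single points yield a reaction energy in electronic energy between the separate, relaxed molecules of the two sides at ωB97X-D/6-311+G(d,p)//B3LYP-D3(BJ)/def2-SVP in the gas phase that comes to -30.8 kcal/mol and a reaction energy in electronic energy between the separate, relaxed molecules of the two sides at ωB97X-D/def2-TZVP//B3LYP-D3(BJ)/def2-SVP in the gas phase that comes to -32.6 kcal/mol.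

What remains is the shift of each barrier against the geometry's own level, taken in the same order of levels. At B3LYP-D3(BJ)/def2-SVP, in electronic energy, the D3(BJ) dispersion term moves the barrier, counted from the reactant at its lowest located minimum, by 0.9 kcal/mol, which counts as about the same. Going from B3LYP-D3(BJ)/def2-SVP to ωB97X-D/6-311+G(d,p)//B3LYP-D3(BJ)/def2-SVP, in electronic energy in the gas phase, raises the barrier, counted from the reactant at its lowest located minimum, by 4.5 kcal/mol. Going from B3LYP-D3(BJ)/def2-SVP to ωB97X-D/def2-TZVP//B3LYP-D3(BJ)/def2-SVP, in electronic energy in the gas phase, raises the barrier, counted from the reactant at its lowest located minimum, by 4.7 kcal/mol.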